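`CC(C)/[CH:6]=[S+:3]/[O-:9].Clc1cccc([C:1]#[CH:5])c1>>CC(C)[C@@H:6]1[S:3][O:9][C:1](c2cccc(Cl)c2)=[CH:5]1`

`CC(C)/[CH:6]=[S+:3]/[O-:9].CC(C)(C)[C:1]#[CH:5]>>CC(C)[C@H:6]1[S:3][O:9][C:1](C(C)(C)C)=[CH:5]1`

As drawn, from left to right, either reaction is a 1,3-dipolar cycloaddition of a sulfine (a thiocarbonyl oxide) to an alkyne.

The single change between the two structures sits on C1 of the alkyne: the 3-chlorophenyl member carries a 3-chlorophenyl ring there, the tert-butyl member a tert-butyl group. The ring is joined to C1 through one of its carbons, and its chlorine stands meta to that carbon; the tert-butyl group is joined through a quaternary carbon that bears three methyl groups. The sulfine is the same molecule in both members: a chain of C6, S3 and O9, with C6 double-bonded to S3, a formal positive charge on S3 and a formal negative charge on O9, and C6 bearing one hydrogen and an isopropyl group. Each alkyne is terminal: C5 bears a hydrogen, and C5-C1 is drawn as a triple bond. Two bonds form in both reactions: C6-C5 joins the carbon end of the sulfine to the hydrogen-bearing alkyne carbon, and O9-C1 joins its oxygen end to the substituted alkyne carbon. C6-S3 drops to a single bond, and C5-C1 is drawn as a double bond in the product. The changed group stands directly on a reacting atom, C1, which gains the bond to O9. Each product is a neutral five-membered ring of C6, S3, O9, C1 and C5, with S3 bonded to O9 and the isopropyl group on the ring carbon C6.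

The kind of energy and the level stay the same throughout: electronic energy, at B3LYP-D3(BJ)/def2-SVP; no structure is optimised anew in the solvent model: the geometries are the gas-phase ones; gaps of 1.0 kcal/mol or less are left uncalled; either member's barrier starts from the separated molecules. The 3-chlorophenyl member comes to a barrier of 9.7 kcal/mol in the gas phase, the tert-butyl member to one of 8.5 kcal/mol: the two lie 1.2 kcal/mol apart, and the tert-butyl member has the lower barrier. In a conductor-like polarizable continuum model of toluene the barrier is 10.5 kcal/mol for the 3-chlorophenyl member and 10.3 kcal/mol for the tert-butyl member, a gap of 0.2 kcal/mol: too close to call. Between the gas phase and the conductor-like model of toluene the two barriers move by +0.8 kcal/mol (the 3-chlorophenyl member) and +1.8 kcal/mol (the tert-butyl member); taken as the tert-butyl member's barrier less the 3-chlorophenyl member's, the gap is -1.2 kcal/mol in the gas phase and -0.2 kcal/mol in the conductor-like model of toluene, a move of 1.0 kcal/mol. Taking the counted pairs of the class together, 562 pairs of 457 reactions, 1.6 kcal/mol is the median size of a barrier's move and 0.2 kcal/mol that of a gap's; eight of ten gaps move by 0.5 kcal/mol or less; where the gap is called in the gas phase, in 276 pairs, the order holds in the conductor-like model of toluene in 243, turns in none and is too close to call in 33; this pair is among those counted. With a further pair of the class in view, take the gap in the gas phase as the estimate of the gap in the conductor-like model of toluene, usually to within 0.5 kcal/mol; against a gap's 0.2 kcal/mol, a barrier's own median move is 1.6 kcal/mol: twice as much or more; what is counted is what the change of medium does to a pair's gap, not the error of the continuum model. Worked on this pair: a move of 1.0 kcal/mol, beyond the allowance of 0.5 kcal/mol; the tert-butyl member has the lower barrier in the gas phase; in the conductor-like model of toluene the two are too close to call.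

How often such an estimate holds was counted on some computed cases of the class; for further cases it may hold less often.

A basis as small as def2-SVP describes oxidised sulfur poorly. Outside that comparison, on the same geometries, the more reliable ωB97M-V/def2-TZVP gives gas-phase barriers of 20.8 kcal/mol for the 3-chlorophenyl member and 19.9 kcal/mol for the tert-butyl member.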